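At the reactant end of the path every bond is still as drawn, so the first thing to establish is what the two partners are and what the drawing demands of them: `[H]/[N:6]=[CH:3]\C.C/[CH:8]=[C:4](/C)N>>C[C@H:3]1[NH:6][C@@:4](C)(N)[C@H:8]1C`. One partner has a double bond between N6 and C3; N6 carries a hydrogen, and C3 carries a hydrogen and a methyl group. The other has a double bond between C8 and C4; C8 carries a hydrogen and a methyl group, and C4 carries a methyl group and an amino group. On the right of the arrow, C3, N6, C4 and C8 make up a four-membered ring. Two bonds form to close it: C8-C3 forms and C4-N6 forms. C4-C8 drops to a single bond, and so does C3-N6.

That much can be read off the drawing, and the rest has to be asked. How many stages does the path pass through? Where does the transition state lie, and how high is it? Where does each new bond reach the midpoint of its change? Answering these needs agreed measures. For the bonds, the bond orders are of Wiberg's kind, in the IAO basis. For the heights, energies are given in electronic energy at B3LYP-D3(BJ)/def2-SVP in the gas phase, unless something else is named, and a barrier is counted from the complex of the two partners.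

Start with the distances between the atoms that are to be joined, C8 to C3 and C4 to N6, at the opening of the stretch. In the calculation, at 1% of the stretch of the path in which the bonds change the electronic energy at B3LYP-D3(BJ)/def2-SVP in the gas phase is 19.6 kcal/mol above the complex of the two partners, with C8-C3 at 2.37 Å (bond order 0.09), C4-N6 at 2.64 Å (0.02).

The next place to look is the saddle point itself. Where on the stretch does it stand? The transition state lies at 42% of the stretch of the path in which the bonds change. How should that position be classed? Judged by how far the bond changes have come, the transition state is early. And what does it cost to reach? The saddle point carries a barrier of 51.6 kcal/mol in electronic energy above the complex of the two partners at B3LYP-D3(BJ)/def2-SVP in the gas phase; beside it stands a barrier of 50.7 kcal/mol in electronic energy above the complex of the two partners at ωB97M-V/def2-TZVP//B3LYP-D3(BJ)/def2-SVP in the gas phase.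

A sceptic still wants each new bond taken on its own. Take C8-C3: C8-C3 reaches half of its change at 41% of the stretch of the path in which the bonds change. Now take the other new bond: C4-N6 reaches half of its change at 57% of that stretch. What remains open is the number of stages, and the computed path settles it: the path runs in one stage.

Now turn to the new ring and look at the same two distances and bond orders there. The calculation places the last point of the stretch as follows: at 99% of the stretch of the path in which the bonds change the electronic energy at B3LYP-D3(BJ)/def2-SVP in the gas phase is 2.8 kcal/mol above the complex of the two partners, with C8-C3 at 1.55 Å (bond order 0.97), C4-N6 at 1.69 Å (0.85). The point at 99% of that stretch is not the path's end: its energy stands 8.5 kcal/mol above the minimum at the product end of the path. The balance of the whole path is a reaction energy in electronic energy between the minima at the two ends of the path at B3LYP-D3(BJ)/def2-SVP in the gas phase that comes to -5.7 kcal/mol.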